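`C[O:2][CH:9](C)[C:4]1(C)C[CH2:3]1`

Three features of this case can be read directly from the drawing. C9 carries the methoxy oxygen O2, a methyl group and a hydrogen. C9 is joined to C4, a ring carbon with a methyl group of its own. C3 is a ring methylene bonded to C4. The reaction as drawn is `C[O:2][CH:9](C)[C:4]1(C)C[CH2:3]1>>C[O:2][C:4]1(C)C[CH2:3][CH:9]1C`. The reactant holds a three-membered ring and the product a four-membered ring. C9-C3 forms and C4-O2 forms, while C4-C3 breaks and C9-O2 breaks. The new ring holds C4, C3, C9 and the unlabelled methylene, and the methoxy oxygen ends on C4.

From the structures the forecaster reasoned that positive charge would build at C9 as C9-O2 stretched. The neighbouring ring should stabilise that charge by donating the C4-C3 bond; that donation should begin to build C9-C3. The forecaster concluded that C4-O2 would form only as the charge was quenched, with C9-O2 changing earlier. It pictured a first stage of ionization-like loosening of C9-O2 and a second stage in which C3 would migrate and O2 would close onto C4. The forecaster judged the step to be nearly balanced in energy, so the transition state should sit near the middle of the path. The forecaster assumed that stretching a carbon-oxygen bond with little help from donors would be costly.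

Turning to the calculation, what follows is electronic energy at B3LYP-D3(BJ)/def2-SVP in the gas phase wherever nothing else is named, with each barrier counted from the minimum at the reactant end of the path. The charges are IAO charges and the bond orders are of Wiberg's kind, in the IAO basis. Look at C9-O2 and C4-C3: at 3% of the stretch of the path in which the bonds change the electronic energy at B3LYP-D3(BJ)/def2-SVP in the gas phase is 34.1 kcal/mol above the minimum at the reactant end of the path, with C9-C3 at 2.52 Å (bond order 0.02), C4-O2 at 2.36 Å (0.01), C4-C3 at 1.56 Å (0.91), C9-O2 at 1.82 Å (0.76).

In what order do the two bonds at O2 change? C9-O2 reaches half of its change at 33% of the stretch of the path in which the bonds change, and C4-O2 reaches half of its change at 63% of that stretch. At the C9 end of the ring, along the path C9-C3 lags behind C9-O2, and at the C4 end, along the path C4-O2 lags behind C4-C3. The sequence at O2: the blind forecast that C9-O2 would change before C4-O2 along the path holds: along the path C9-O2 changes before C4-O2. On the shape of the path, the forecast that the path would run in two stages does not hold: the path has a single stage.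

Where does the transition state lie? The transition state comes at 51% of the stretch of the path in which the bonds change. For the bond orders at this saddle point, the blind forecast that the transition state would be central holds: the four forming and breaking bonds have made 51% of their change in bond order at the transition state, on average: by that measure (under 40% early, over 60% late) it is central; where it lies on the way, in per cent of the stretch, is another measure. The four atoms C9, C3, C4 and O2 form the ring of the transition state: at 51% of the stretch of the path in which the bonds change the electronic energy at B3LYP-D3(BJ)/def2-SVP in the gas phase is 85.2 kcal/mol above the minimum at the reactant end of the path, with C9-C3 at 2.31 Å (bond order 0.35), C4-O2 at 2.04 Å (0.27), C4-C3 at 1.95 Å (0.34), C9-O2 at 2.23 Å (0.23). The point at 51% of that stretch is not the path's end: its energy stands 91.7 kcal/mol above the minimum at the product end of the path. The step comes with a -6.5 kcal/mol reaction energy in electronic energy between the minima at the two ends of the path at B3LYP-D3(BJ)/def2-SVP in the gas phase. At this level the step is more downhill than the near balance that the forecaster expected.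

How high is the barrier? The calculation finds a barrier of 90.5 kcal/mol in electronic energy above the minimum at the reactant end of the path at ωB97M-V/def2-TZVP//B3LYP-D3(BJ)/def2-SVP in the gas phase. Beside it stands a barrier of 85.2 kcal/mol in electronic energy above the minimum at the reactant end of the path at B3LYP-D3(BJ)/def2-SVP in the gas phase. The blind forecast of 46.0 kcal/mol for the barrier in electronic energy above the minimum at the reactant end of the path at B3LYP-D3(BJ)/def2-SVP in the gas phase was 39.2 kcal/mol too low.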